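Two bonds change in `c1(nc2ccccc2n1C[C@@H](C)[N:2](CC=C)C)S.C[CH2:9][Br:8]>>C=CC[N@@+:2](C)([C@H](C)Cn1c(S)nc2ccccc21)[CH2:9]C.[Br-:8]`: N2-C9 forms and C9-Br8 breaks.

In kind, the step is a halide displacement at carbon by a tertiary amine.

Which groups stand on the reacting atoms? N2 carries three carbon groups: an allyl group, a methyl group, and a branched carbon that bears its own methyl group and links through a methylene carbon to a nitrogen of the fused ring system. That ring system also carries a sulfur atom, some distance from N2. C9 carries two hydrogens, a methyl group and Br8. On the product side, N2 has four carbon groups and a formal positive charge, and Br8 stands alone as bromide.

What does the transition state look like, and how straight is the line through the three reacting atoms? In the reactant, the computation returns a C9-Br8 length of 1.95 Å in the path's first minimum. The optimised saddle point has 1.96 Å for N2-C9 and 2.59 Å for C9-Br8 at the transition state, with N2-C9-Br8 at 159° in the transition state. The product structure has N2-C9 of length 1.53 Å in the path's last minimum.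

How much of each bond is present at the transition state? For this question, bond orders (Wiberg) and charges are those of GFN2-xTB. The computed structure carries an N2-C9 bond order of 0.39 in the transition structure and a C9-Br8 bond order of 0.49.

Which of the two molecules gives electrons to the other? In the calculation, the substrate has given up charge at the saddle point, and the bromoethane has taken up charge at the saddle point.

What remains is the height of the step. The coordinates and energies rest on OrbMol v2, which is a neural network potential. For the energy, gas-phase free energy (298 K, 1 atm, low modes after Grimme) is meant, counted from the isolated molecules, save where noted. The calculation gives this step a 42.4 kcal/mol barrier. The path was traced from one initial conformer. The potential imitates ωB97M-V in def2-TZVPD.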